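How high is the barrier of this step, and what exactly does that number mean?

Begin with what sits where in the drawing: `CO[C:2]1=[CH:9][CH:1]=[CH:5]C1.FC[CH:4]=[O:7]>>CO[C@:2]12C[C@H:5]([CH:1]=[CH:9]1)[C@H:4](CF)[O:7]2`. The diene lies in a five-membered carbon ring. C2 and C5 are its two ends, and C2 carries the methoxy group. On the other partner, C4 carries the fluoromethyl group and is double-bonded to O7. Two bonds form, C5-C4 and C2-O7. C4-O7, C5-C1 and C9-C2 each drop to a single bond, and C1-C9 rises to a double bond.

As drawn, from left to right, this step is a hetero-Diels-Alder reaction of a diene with a heterodienophile.

The forecaster reasoned that the methoxy group on C2 would push electron density through the diene to C5, making C5 the nucleophilic end. It thought the fluoromethyl group would sharpen C4 as the electrophilic end of the carbonyl. The forecaster assumed that a diene locked in its ring would lose little in getting organised. The barrier was expected to lie below that of a plain aldehyde with an unsubstituted diene. The forecaster reasoned that swapping two pi bonds for two single bonds would pay less with a carbon-oxygen bond among them than in an all-carbon cycloaddition. The two oxygens on C2 should give partial compensation, and the step should still release energy.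

Now to your question. One saddle point can carry several numbers, all correct, and the convention has to come first. The level is ωB97M-V/def2-TZVP//B3LYP-D3(BJ)/def2-SVP in the gas phase, the energies are given in electronic energy and a barrier is counted from the separated molecules, unless something else is named. On that footing the calculation arrives at a barrier that comes to 10.0 kcal/mol in electronic energy above the separated molecules at ωB97M-V/def2-TZVP//B3LYP-D3(BJ)/def2-SVP in the gas phase. The blind forecast of 14.0 kcal/mol for the barrier in electronic energy above the separated molecules at ωB97M-V/def2-TZVP//B3LYP-D3(BJ)/def2-SVP in the gas phase lies 4.0 kcal/mol over the calculated value.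

Keep the structures and change the method. On the geometries optimised at B3LYP-D3(BJ)/def2-SVP, the saddle point's and those of the minima on both sides, the barrier in electronic energy above the separated molecules in the gas phase comes to 6.1 kcal/mol at B3LYP-D3(BJ)/def2-SVP, 10.3 kcal/mol at B3LYP-D3(BJ)/def2-TZVP, 7.4 kcal/mol at M06-2X/6-31G(d), 3.5 kcal/mol at PBE0-D3(BJ)/def2-SVP and 10.0 kcal/mol at ωB97M-V/def2-TZVP. Each of these can be set against the method that made the geometries. Set against B3LYP-D3(BJ)/def2-SVP, B3LYP-D3(BJ)/def2-TZVP//B3LYP-D3(BJ)/def2-SVP raises the barrier, counted from the separated molecules, by 4.2 kcal/mol; both barriers are in electronic energy in the gas phase. Two further comparisons stand beside that one. Set against B3LYP-D3(BJ)/def2-SVP, M06-2X/6-31G(d)//B3LYP-D3(BJ)/def2-SVP raises the barrier, counted from the separated molecules, by 1.3 kcal/mol; both barriers are in electronic energy in the gas phase. Set against B3LYP-D3(BJ)/def2-SVP, PBE0-D3(BJ)/def2-SVP//B3LYP-D3(BJ)/def2-SVP lowers the barrier, counted from the separated molecules, by 2.6 kcal/mol; both barriers are in electronic energy in the gas phase.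

Last comes the medium, with two continuum models for each of two solvents. Going from the gas phase to a conductor-like polarizable continuum model of acetonitrile at B3LYP-D3(BJ)/def2-SVP, in electronic energy, moves the barrier, counted from the separated molecules, by 0.2 kcal/mol: the two values count as about the same. Going from the gas phase to the SMD (solvation model based on density) continuum model of acetonitrile at B3LYP-D3(BJ)/def2-SVP, in electronic energy, raises the barrier, counted from the separated molecules, by 1.2 kcal/mol. The second solvent gets the same two comparisons. Going from the gas phase to a conductor-like polarizable continuum model of toluene at B3LYP-D3(BJ)/def2-SVP, in electronic energy, moves the barrier, counted from the separated molecules, by 0.1 kcal/mol: the two values count as about the same. Going from the gas phase to the SMD (solvation model based on density) continuum model of toluene at B3LYP-D3(BJ)/def2-SVP, in electronic energy, raises the barrier, counted from the separated molecules, by 1.1 kcal/mol.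

Where does the step lead? The path ends with a -10.7 kcal/mol reaction energy in electronic energy between the minima at the two ends of the path at ωB97M-V/def2-TZVP//B3LYP-D3(BJ)/def2-SVP in the gas phase. The same two minima also show a -5.5 kcal/mol reaction energy in electronic energy between the minima at the two ends of the path at B3LYP-D3(BJ)/def2-SVP in the gas phase. The two sides as separate molecules come to a -17.2 kcal/mol reaction energy in electronic energy between the separate, relaxed molecules of the two sides at ωB97M-V/def2-TZVP//B3LYP-D3(BJ)/def2-SVP in the gas phase. The blind forecast of -17.0 kcal/mol for the reaction energy in electronic energy between the separate, relaxed molecules of the two sides at ωB97M-V/def2-TZVP//B3LYP-D3(BJ)/def2-SVP in the gas phase lies 0.2 kcal/mol over the calculated value and counts as a hit.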